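The bonds to be made and broken in `COCC1([S@@H+:5][Si-:3](C)C)CC1>>COCC1([S:5][SiH:3](C)C)CC1` are Si3-H5, which forms, and S5-H5, which breaks. The step drawn here, read from left to right, is a shift of a hydrogen from sulfur to silicon in the Lewis adduct of a silylene with a single thiol molecule, the second half of the insertion into the S-H bond, computed in the gas phase. The reactant is a single molecule in which S5 bears three substituents: H5, Si3 and a ring carbon. It carries a formal positive charge at S5 and a formal negative charge at Si3, and the molecule as a whole is neutral. Si3 has two methyl groups and S5 as its neighbours, and it holds no hydrogen. The carbon skeleton contains a three-membered ring of carbons. One ring carbon is quaternary: it carries a methoxymethyl group and the sulfur, and the remaining ring members are methylene groups. In the product both formal charges are gone: S5 bears the ring carbon and Si3, and Si3 now bears the former H5 beside its two methyl groups and S5. Counted from the reactant at its lowest located minimum: electronic energies, gas phase, geometries from B3LYP-D3(BJ)/def2-SVP throughout. The barrier of this step: 9.9 kcal/mol at B3LYP-D3(BJ)/def2-SVP; 13.8 kcal/mol at ωB97M-V/def2-TZVP; the move, +3.9 kcal/mol. The 141 steps of its class computed alike show +3.7 kcal/mol in the median for that change, eight of ten between +2.9 kcal/mol and +4.8 kcal/mol: this step lies inside that span. For a next step of this class computed alike, add the class's median to its barrier at B3LYP-D3(BJ)/def2-SVP and allow 1.1 kcal/mol either way for the barrier at ωB97M-V/def2-TZVP: the sum lay that near in eight of ten or more of the steps counted. This step's own barriers, 9.9 kcal/mol at B3LYP-D3(BJ)/def2-SVP and 13.8 kcal/mol at ωB97M-V/def2-TZVP, differ by 3.9 kcal/mol; the sum with the median, 13.6 kcal/mol, is 0.2 kcal/mol off, within the allowance. This step belongs to the 141 steps counted.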